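`O=c1o[cH:5][c:1](C(F)(F)F)[cH:6][cH:4]1.[CH:8]#[CH:7]>>O=C1O[C@@H:5]2[C:1](C(F)(F)F)=[CH:6][C@H:4]1[CH:8]=[CH:7]2`

`O=c1o[cH:5][c:1](C(F)(F)F)[cH:6][cH:4]1.FC(F)[C:8]#[CH:7]>>O=C1O[C@H:5]2[C:1](C(F)(F)F)=[CH:6][C@@H:4]1[C:8](C(F)F)=[CH:7]2`

The two reactions shown share their class: either one, taken from left to right as drawn, is a Diels-Alder reaction of a 2-pyrone with an alkyne.

In the hydrogen member and the difluoromethyl member alike, the left-hand side holds two molecules, a pyrone and an alkyne, and the right-hand side holds one. The pyrone is a six-membered ring. Note to self on the labels: its ring oxygen is bonded to C5, its carbonyl carbon to C4, and the trifluoromethyl group stands on C1, between C5 and C6. The alkyne brings C7 and C8, joined by a triple bond.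

The right-hand side has two bonds that the left-hand side lacks: C4-C8 and C5-C7, each a new carbon-carbon single bond joining a pyrone carbon to an alkyne carbon. No bond breaks. Reading the pyrone with its double bonds at C1-C5 and C4-C6, each of these drops to a single bond, and C6-C1 rises to a double bond. The triple bond C8-C7 is a double bond on the right-hand side. C4 and C5 end up linked by three two-atom bridges: the carbonyl carbon with the ring oxygen, C6 with C1, and C8 with C7.

The one changed group stands on C8: a hydrogen in the hydrogen member, a difluoromethyl group in the difluoromethyl member. On the left-hand side it sits directly on an alkyne carbon whose bonds change. On the right-hand side it sits on that same atom, now a carbon of the C8-C7 double bond and bonded to C4, so it is right on the new C4-C8 bond and next to C7.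

The reaction energies compared come from the single level B3LYP-D3(BJ)/def2-SVP, for the gas phase; the four numbers rest on the structures optimised at B3LYP-D3(BJ)/def2-SVP, on which the harmonic frequencies are computed at the same level; either member's reaction energy is a difference between the separate, relaxed molecules of the two sides: right-hand side less left-hand side; which member has the lower, that is the more negative, reaction energy is said only for differences above 1.0 kcal/mol; zero-point correction means adding, for each molecule, the energy that its harmonic vibrations keep at absolute zero.

In electronic energy the hydrogen member shows a reaction energy of -39.7 kcal/mol, the difluoromethyl member one of -43.6 kcal/mol; the difluoromethyl member's reaction energy is the lower of the two, by 3.9 kcal/mol.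

In the zero-point-corrected energy, -34.6 kcal/mol is computed as the reaction energy of the hydrogen member, -39.2 kcal/mol as that of the difluoromethyl member; the two differ by 4.6 kcal/mol, with the difluoromethyl member the lower.

The difference, the difluoromethyl member's reaction energy less the hydrogen member's, is what a formal exchange would cost or give: the difluoromethyl member's reaction forwards together with the hydrogen member's backwards.

On going from electronic energy to the zero-point-corrected energy the reaction energy of the hydrogen member shifts by +5.1 kcal/mol, the one of the difluoromethyl member by +4.4 kcal/mol; that takes the difference from -3.9 kcal/mol to -4.6 kcal/mol: a change of 0.7 kcal/mol.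

The count for this class covers 533 pairs built from 315 reactions: this change of the kind of energy shifts a reaction energy by 4.2 kcal/mol and the difference within a pair by 0.2 kcal/mol, median sizes; in eight pairs out of ten the difference changes by at most 0.6 kcal/mol; 414 pairs can be ranked in electronic energy, and in the zero-point-corrected energy the ranking is unchanged in 393, reversed in none and lost, as too close, in 21; that count includes this pair.

On a further pair from this class, estimate the difference in the zero-point-corrected energy by the one in electronic energy; eight times out of ten the two lie within 0.6 kcal/mol; the ranking is kept in 393 of 414 ranked pairs; one reaction energy alone shifts by 4.2 kcal/mol in the median, at least double the 0.2 kcal/mol of a difference; whether the harmonic treatment is right in itself, these counts do not say.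

Carried over unchanged, this pair's difference would be off by 0.7 kcal/mol, outside the 0.6 kcal/mol allowed; the ranking is the same both times: the difluoromethyl member lies lower in electronic energy and in the zero-point-corrected energy.

How often such an estimate holds was counted on some computed cases of the class; for further cases it may hold less often.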